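Read from the left of `C[Si:5](C)(C)[N:6]1CC[C@@H](C(F)(F)F)[C:4]1=[O:7]>>C[Si:5](C)(C)[O:7][C:4]1=[N:6]CC[C@H]1C(F)(F)F`, a trimethylsilyl group sits on N6, and N6 is bonded to the carbonyl carbon C4, whose oxygen is O7. As drawn, from left to right, this step is a 1,3-shift of a silyl group from nitrogen to oxygen. The reactant `C[Si:5](C)(C)[N:6]1CC[C@@H](C(F)(F)F)[C:4]1=[O:7]` is a five-membered ring amide. Its ring runs from N6 through two methylene groups to a carbon that holds one hydrogen and a trifluoromethyl group, and from that carbon to C4, which closes the ring back to N6. The carbon with the trifluoromethyl group is thus a direct neighbour of C4. Each reacting atom can be read off in turn. Si5 has four neighbours: N6 and the three methyl carbons. N6 has three: Si5, C4 and a methylene carbon. C4 has three as well: N6, O7 and the ring carbon with the trifluoromethyl group. O7 has C4 alone, joined by a double bond. Reactant and product are isomers, and four atoms take part in the bond changes: Si5, N6, C4 and O7. Si5-N6 breaks, and Si5-O7 forms. N6-C4 rises to a double bond, and C4-O7 drops to a single bond. The three methyl groups stay on Si5, and the trifluoromethyl group stays on its ring carbon. The product `C[Si:5](C)(C)[O:7][C:4]1=[N:6]CC[C@H]1C(F)(F)F` is new in two places: O7 now links Si5 to C4, and the five-membered ring now holds a double bond between C4 and N6, with N6 free of silicon. In this class one molecule passes through the saddle point; level, geometries and harmonic frequencies: B3LYP-D3(BJ)/def2-SVP, gas phase; both barriers count from the reactant at its lowest located minimum. Zero-point energy is what a molecule's vibrations keep at absolute zero; a barrier takes in its change from starting point to saddle point. This reaction's barrier: 28.4 kcal/mol in electronic energy, 27.8 kcal/mol with zero-point energy; the correction is -0.6 kcal/mol. 104 reactions of the class are counted: their median correction is -0.5 kcal/mol, and four of five run from -0.8 kcal/mol to -0.3 kcal/mol. A margin of 0.3 kcal/mol around the electronic barrier less 0.5 kcal/mol took in at least four in five of these reactions: keep it for a further reaction. For this reaction the median correction gives 27.9 kcal/mol, the computed barrier 27.8 kcal/mol: a gap of 0.1 kcal/mol, inside the margin.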